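The step `C=[C:8](C)[C:3](=O)/[N:6]=[CH:5]\[NH2:4]>>C=[C:8](C)[C@@H:5]([N:6]=[C:3]=O)[NH2:4]` starts from an open chain whose carbonyl carbon C3 carries three groups as drawn: the carbonyl oxygen, the isopropenyl group through its central carbon C8, and the nitrogen N6. Steps of two public data sets, computed anew, with the same pattern of forming, breaking and order-changing bonds between the same elements make up its class. Beyond N6 stands C5, joined to N6 by a double bond and bearing one hydrogen and the amino nitrogen N4. C8 bears a methyl group and a methylene end, to which it is joined by a double bond, and this double bond is drawn on both sides of the arrow. The reactant contains no ring.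

The drawn change is a shift of the isopropenyl group from C3 to C5, across N6. C3-C8 breaks and C8-C5 forms, so one bond is lost and one carbon-carbon bond is new. In the same step, C3-N6 rises to a double bond and C5-N6 drops to a single bond. N4-C5 is drawn as a single bond on both sides of the arrow. At the saddle point, the atoms C3, N6, C5 and C8 form a four-membered ring, and N4-C5 lies outside that ring.

New in the product `C=[C:8](C)[C@H:5]([NH2:4])[N:6]=[C:3]=O` is the isocyanate group, in which C3 bears two atoms, N6 and the oxygen, with a double bond to each. C5 is now a saturated carbon bearing four different groups: the hydrogen, the amino nitrogen N4, the isocyanate nitrogen N6 and the isopropenyl carbon C8. It is drawn as a stereocentre with a defined configuration.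

Both barriers are electronic energies in the gas phase, counted from the minimum at the reactant end of the path, on geometries from B3LYP-D3(BJ)/def2-SVP. The barrier of this step: 69.0 kcal/mol at M06-2X/def2-TZVP; 68.6 kcal/mol at ωB97M-V/def2-TZVP; the move, -0.4 kcal/mol. Its class, 135 steps computed alike, has a median of +0.7 kcal/mol for that change, with eight of ten from -1.7 kcal/mol to +2.5 kcal/mol: this step lies inside that span. For a next step of this class computed alike: add the class's median to the barrier at M06-2X/def2-TZVP and allow for 2.4 kcal/mol: in eight of ten or more of these steps the sum lay that near the barrier at ωB97M-V/def2-TZVP. For this step the sum is 69.7 kcal/mol and the barrier at ωB97M-V/def2-TZVP 68.6 kcal/mol: 1.1 kcal/mol apart, within the allowance; without the median added the miss is 0.4 kcal/mol; this step is one of the 135 steps counted.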